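`CC(C)O/[CH:1]=[CH:4]\[CH2:3][O:5][C:9]#[N:7]>>CC(C)O[C@@H:1]([CH:4]=[CH2:3])[N:7]=[C:9]=[O:5]`

`O=C/[CH:1]=[CH:4]\[CH2:3][O:5][C:9]#[N:7]>>O=C[C@H:1]([N:7]=[C:9]=[O:5])[CH:4]=[CH2:3]`

The two reactions drawn here belong to one class: read from left to right, each is a [3,3]-sigmatropic rearrangement of an allylic cyanate or thiocyanate to an isocyanate or isothiocyanate.

The isopropoxy member and the formyl member share one reacting framework: a chain C1, C4, C3, O5, C9, N7, in which C1 and C4 are joined by a double bond, C3 is a methylene carbon bound to O5, and O5 carries the cyano group, with C9 triply bonded to N7. Each reactant is thus an allylic cyanate with a substituent on the alkene end remote from oxygen. In both, the new bond N7-C1 forms and the bond O5-C3 breaks in the same step. Within the chain, C4-C1 drops to a single bond and C3-C4 rises to a double bond. N7-C9 drops to a double bond and C9-O5 rises to a double bond. The one change lies on C1: the isopropoxy member carries there an isopropyl group bound through an ether oxygen, the formyl member a carbonyl carbon bearing one hydrogen. That group stands directly on an atom that gains a bond. Each product is an isocyanate: N7 is bound to C1, C9 stands between N7 and O5, and C1 also holds the unchanged group and a vinyl group made of C4 and the terminal methylene C3.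

Which barrier is the lower is said only for gaps over 1.0 kcal/mol; both members' barriers are counted from the reactant at its lowest located minimum; every barrier below is computed at B3LYP-D3(BJ)/def2-SVP in the gas phase; each structure is optimised at B3LYP-D3(BJ)/def2-SVP, and the harmonic frequencies are computed on it at the same level; a zero-point-corrected energy holds the electronic energy and the zero-point energy of the harmonic vibrations.

The isopropoxy member comes to a barrier of 9.3 kcal/mol in electronic energy, the formyl member to one of 16.4 kcal/mol: the isopropoxy member has the lower barrier, by 7.1 kcal/mol.

In the zero-point-corrected energy one finds a barrier of 8.1 kcal/mol for the isopropoxy member and of 15.4 kcal/mol for the formyl member: the isopropoxy member has the lower barrier, by 7.3 kcal/mol.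

The barriers move by -1.2 kcal/mol for the isopropoxy member and by -1.0 kcal/mol for the formyl member between electronic energy and the zero-point-corrected energy; with its sign, as the formyl member's barrier less the isopropoxy member's, the gap reads +7.1 kcal/mol and then +7.3 kcal/mol: a move of 0.2 kcal/mol.

With 206 pairs of 148 reactions of this class counted, a gap moves by 0.2 kcal/mol in the median where a barrier moves by 1.1 kcal/mol (sizes alone), and by 0.3 kcal/mol or less in eight pairs of ten; counted over the 141 pairs whose gap is called in electronic energy: the same order in the zero-point-corrected energy in 138, the other order in none, too close to call in 3; the count takes in this pair too.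

If a further pair of this class is in question, carry the gap over from electronic energy to the zero-point-corrected energy unchanged and allow 0.3 kcal/mol, which covers eight cases of ten; against a gap's 0.2 kcal/mol, a barrier's own median move is 1.1 kcal/mol: twice as much or more; the 0.3 kcal/mol comes from the spread of the gaps' moves and says nothing of the error of the harmonic treatment.

With 0.2 kcal/mol, the move of this pair's gap lies within the allowance of 0.3 kcal/mol; the isopropoxy member has the lower barrier in electronic energy and in the zero-point-corrected energy alike: the order holds.

How often such an estimate holds was counted on some computed cases of the class; for further cases it may hold less often.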